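`CC(C)/[CH:4]=[S+:9]/[O-:6].CC[C:8](C)=[CH2:5]`

The question is what the exchange of the ethyl group on C8 for a difluoromethyl group does to the barrier of this cycloaddition and to its transition state.

Start with the structures as drawn. In the dipole `CC(C)/[CH:4]=[S+:9]/[O-:6]`, C4 bears an isopropyl group and one hydrogen and is doubly bound to S9, and S9 carries O6. In the alkene `CC[C:8](C)=[CH2:5]`, C5 is a bare methylene end, while C8 bears a methyl group and an ethyl group. In `C[C:8](C(F)F)=[CH2:5]`, C8 bears the same methyl group and a difluoromethyl group in place of the ethyl group. The reaction is drawn for the ethyl member as `CC(C)/[CH:4]=[S+:9]/[O-:6].CC[C:8](C)=[CH2:5]>>CC[C@@:8]1(C)[C@H:4](C(C)C)[S:9][O:6][CH2:5]1` and for the difluoromethyl member as `CC(C)/[CH:4]=[S+:9]/[O-:6].C[C:8](C(F)F)=[CH2:5]>>CC(C)[C@H:4]1[S:9][O:6][CH2:5][C@:8]1(C)C(F)F`. C4-C8 forms and O6-C5 forms, so a ring of five atoms closes through S9. The one change stands directly on C8, an atom that gains a bond; the two fluorine atoms sit on the carbon attached to C8.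

The forecaster judged the two groups to be roughly alike in size. It reasoned that the electronic difference would matter more. The forecaster pictured the dipole donating into the alkene. An ethyl group should raise the alkene's empty orbital and make it a poorer acceptor. A difluoromethyl group should lower that orbital through its inductive pull and should improve the match with the dipole. The forecaster expected the difluoromethyl member to have the lower barrier and guessed a definite size for the gap.

Barriers are counted from the separated molecules; unless something else is named they are given in electronic energy, in the gas phase, at ωB97M-V/def2-TZVP//B3LYP-D3(BJ)/def2-SVP. The blind forecast that the difluoromethyl member would have the lower barrier holds: the barrier in electronic energy above the separated molecules at ωB97M-V/def2-TZVP//B3LYP-D3(BJ)/def2-SVP in the gas phase for the difluoromethyl member, 22.0 kcal/mol, is lower than that for the ethyl member, 24.0 kcal/mol. On the size of the difference, the blind forecast of 2.5 kcal/mol for the gap by which the difluoromethyl member would lie below the other, both barriers taken in electronic energy above the separated molecules at ωB97M-V/def2-TZVP//B3LYP-D3(BJ)/def2-SVP in the gas phase, came out 0.5 kcal/mol too large, which counts as a hit. In the calculation, the barrier in electronic energy above the separated molecules at ωB97M-V/def2-TZVP//B3LYP-D3(BJ)/def2-SVP in the gas phase of the difluoromethyl member lies 2.0 kcal/mol below that of the ethyl member.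

Now the two transition states. For these, the charges are IAO charges and the bond orders are of Wiberg's kind, in the IAO basis, at B3LYP-D3(BJ)/def2-SVP. The varied group stands on C8. The bond to ask about is C4-C8, then O6-C5. C4-C8 and O6-C5 are about equally far along at the transition state of the ethyl member. Turning to the other member, at the transition state of the difluoromethyl member, O6-C5 and C4-C8 are about equally far along. The transition state is early in both members. The two members are about the same in the share of its change in bond order that C4-C8 has made, the share of its change in bond order that O6-C5 has made, the charge on C4, the charge on O6 and the charge on C5, all at the transition state. At C8 itself, the charge on C8 at the transition state of the difluoromethyl member, -0.07 e, is more negative than that at the transition state of the ethyl member, -0.01 e.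

The step ends in the ring `CC[C@]1(C)COS[C@H]1C(C)C` for the ethyl member and `CC(C)[C@H]1SOC[C@]1(C)C(F)F` for the difluoromethyl member. For these two products, the reaction energy in electronic energy between the separate, relaxed molecules of the two sides at ωB97M-V/def2-TZVP//B3LYP-D3(BJ)/def2-SVP in the gas phase for the ethyl member, -31.5 kcal/mol, is higher than that for the difluoromethyl member, -33.2 kcal/mol. Finally, for comparison with the first pair of barriers, the barrier in electronic energy above the separated molecules at B3LYP-D3(BJ)/def2-SVP in the gas phase for the difluoromethyl member, 9.8 kcal/mol, is lower than that for the ethyl member, 12.4 kcal/mol.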